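What sits at the reacting atoms can be read straight off the drawing: `O=[C:7]=[CH2:3].FC(F)(F)C=[C:4]=[O:8]>>O=[C:7]1[CH2:3]/[C:4](=C\C(F)(F)F)[O:8]1`.

As drawn, from left to right, this step is a [2+2] cycloaddition of two ketenes to a 4-alkylidene beta-lactone (the diketene type).

What are the two molecules? The left-hand one, `[CH2:3]=[C:7]=O`, is ketene itself: a methylene end, C3, is double-bonded to C7, and C7 carries a terminal oxygen by a second double bond. The other, `[O:8]=[C:4]=CC(F)(F)F`, is a ketene too: C4 is double-bonded to O8 on one side and, on the other side, to a carbon that bears one hydrogen and a trifluoromethyl group.

What stands on and next to the reacting atoms? C3 bears two hydrogens and no other group. C7 bears no hydrogen, and its neighbours are C3 and the terminal oxygen. C4 bears no hydrogen either. The trifluoromethyl group stands on the neighbour of C4, one carbon away from it, and O8 has no neighbour but C4.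

Which part of each molecule takes part? From ketene it is the carbon-carbon double bond between C3 and C7. From its partner it is the carbon-oxygen double bond between C4 and O8. The terminal oxygen on C7 and the carbon-carbon double bond at C4 stand outside the list of changes.

Which bonds change? C3-C4 forms, joining the methylene end to the central carbon of the substituted ketene. C7-O8 forms, joining the central carbon of ketene to the oxygen of its partner. C3-C7 drops to a single bond. C4-O8 drops to a single bond. No bond breaks.

What is new in the product? It holds a four-membered ring of C3, C4, O8 and C7, closed by the two new bonds. The ring oxygen O8 now links C4 to C7, a carbonyl carbon, and C4 now bears the ring's methylene group as well as its alkylidene carbon with the trifluoromethyl group.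

Counted from the separated molecules; in this class two molecules meet at the saddle point; all at B3LYP-D3(BJ)/def2-SVP, geometries and harmonic frequencies too, as ideal gases at 298.15 K and 1 atm each.

From electronic to Gibbs free energy a barrier adds three changes: zero-point energy, thermal enthalpy, and entropy times minus the temperature.

A correction of +13.9 kcal/mol leads from 14.1 kcal/mol in electronic energy to 28.0 kcal/mol in free energy.

By itself the entropy term is +12.7 kcal/mol: two molecules that moved freely are one unit at the saddle point, and that motion is now vibration.

In the 272 reactions counted for this class the median correction is +14.0 kcal/mol, four in five from +13.1 kcal/mol to +14.9 kcal/mol; here it lies inside that range.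

Adding 14.0 kcal/mol to the electronic barrier of each of these reactions gave the one in free energy to within 0.9 kcal/mol in at least four cases in five: the margin to keep.

Here: 28.1 kcal/mol by the sum, 28.0 kcal/mol by the calculation: 0.1 kcal/mol apart, inside the margin.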